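The forecaster's first thought on seeing these structures was that one of the two molecules should be very reactive. I write the step down: `[CH:4]#[N+:7][CH2-:6].COC(=O)CC[C:3]#[CH:9]>>COC(=O)CC[C:3]1=[CH:9][CH2:6][N:7]=[CH:4]1`. As drawn, from left to right, this step is a 1,3-dipolar cycloaddition of a nitrile ylide to an alkyne. Partner A is `[CH:4]#[N+:7][CH2-:6]`, which bears C4, C6 and N7, and partner B is `[CH:9]#[C:3]CCC(=O)OC`, which bears C3 and C9.

I read the drawing before anything else. In partner A, C4 carries the triple bond to N7, and N7 is bonded to C6, the methylene end. N7 bears the formal positive charge and C6 the formal negative one. In partner B, C9 is the terminal alkyne carbon. C3 is the internal one, and it carries a chain of two methylene groups that ends in the methyl ester. The product ring holds C3, C9, C6, N7 and C4, five atoms. C4-C3 and C6-C9 are the two bonds that must form.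

Now I follow the forecaster's reasoning, one step at a time. The forecaster reasoned that the ester stands too remote to matter, so partner B should behave like an unactivated alkyne. The forecaster argued that nitrile ylides rank among the most reactive dipoles. It reasoned that the high-lying carbanion end would pair well with the empty orbital of the alkyne. The electronic barrier should therefore be modest. The forecaster also reasoned that two molecules must give up translational and rotational freedom when they join, so the free energy barrier should stand well above the electronic one.

Next come the bond lengths. C6 was expected to carry the nucleophilic character, and C4 was expected to be the electron-poor end, but this premise is probably mistaken, as the nucleophilic end of a simple nitrile ylide is usually the nitrile carbon, here C4. On its own premise, the forecaster expected C6 to attack the terminal carbon C9, where the accepting orbital should have its larger lobe. That bond should therefore be the more advanced one at the saddle point, and C4-C3 should trail it. The forecaster concluded that so reactive a dipole and so exothermic a ring closure should give an early transition state, with both forming bonds still long.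

I leave the structures now and turn to the calculation. Unless something else is named, an energy here is a free energy (harmonic, 1 M) at ωB97M-V/def2-TZVP on geometries from B3LYP-D3(BJ)/def2-SVP in the gas phase, and a barrier is counted from the separated molecules.

I start with the bare electronic climb. The calculation has a barrier in electronic energy above the separated molecules at B3LYP-D3(BJ)/def2-SVP in the gas phase that comes to 6.3 kcal/mol. Then I take the barrier I came for, and here I find a barrier in free energy (harmonic, 1 M) above the separated molecules at ωB97M-V/def2-TZVP//B3LYP-D3(BJ)/def2-SVP in the gas phase that comes to 20.9 kcal/mol. The blind forecast of 22.0 kcal/mol for the barrier in free energy (harmonic, 1 M) above the separated molecules at ωB97M-V/def2-TZVP//B3LYP-D3(BJ)/def2-SVP in the gas phase came out 1.1 kcal/mol too high, which counts as a hit. I note the whole step as well, which comes to a reaction energy of -77.1 kcal/mol in free energy (harmonic, 1 M) between the separate, relaxed molecules of the two sides at ωB97M-V/def2-TZVP//B3LYP-D3(BJ)/def2-SVP in the gas phase.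

Now the saddle point, one bond at a time. The optimised structure has C4-C3 at 2.45 Å at the transition state. The forecast of 2.55 Å for C4-C3 came out 0.10 Å too long, which counts as a hit. I go on to the other new bond, and there I read C6-C9 at 2.47 Å. The forecast of 2.25 Å for C6-C9 came out 0.22 Å too short. For scale, I set beside these C4-C3 at 1.48 Å at the product end of the path and C6-C9 at 1.50 Å.

What does it cost to reach this geometry? The electronic distortion energy of partner B at B3LYP-D3(BJ)/def2-SVP in the gas phase, 8.5 kcal/mol, is smaller than that of partner A, 10.4 kcal/mol. Against that cost stands an electronic interaction energy of -12.7 kcal/mol between the two distorted partners at the transition state at B3LYP-D3(BJ)/def2-SVP in the gas phase. I check the orbitals next. The gap from the HOMO of partner A to the LUMO of partner B at B3LYP-D3(BJ)/def2-SVP, 5.9 eV, is smaller than the gap from the HOMO of partner B to the LUMO of partner A at B3LYP-D3(BJ)/def2-SVP, 6.8 eV.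

Now I want to know how far the electrons have moved. Bond orders are Wiberg bond orders in the IAO basis and charges are IAO charges, at B3LYP-D3(BJ)/def2-SVP. Partner A has given up 0.09 e of charge at the transition state, and partner B has taken up 0.09 e of charge at the transition state.

I look at the bonds that already exist in the partners, and I find a bond order of 2.65 for C3-C9 at the transition state and a bond order of 1.47 for N7-C6. Then the new bonds. The bond order of C4-C3 at the transition state, 0.21, and that of C6-C9, 0.22, are about the same. At the transition state, C6-C9 and C4-C3 are about equally far along, with a synchronicity of 0.95 at the transition state. The path runs in one stage.

One question remains: where on the path does the saddle point lie? C4-C3 has made 19% of its change in bond order at the transition state, and C6-C9 has made 21% of its change in bond order. The two forming bonds have made 20% of their change in bond order on average. The blind forecast that the transition state would be early holds: the saddle point is early.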